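Study notes on `O=[C:7]([N:4]=[N+:6]=[N-:1])[CH:3]1CCC1>>[N:1]#[N:6].O=[C:7]=[N:4][CH:3]1CCC1`. Reading the drawing: C7 is a carbonyl carbon with two neighbours besides its oxygen. One is C3, a ring carbon that carries one hydrogen. The other is N4, the inner end of the azide chain, which runs on through N6 to N1. The reactant `[N-]=[N+]=NC(=O)C1CCC1` has a four-membered carbon ring.

What has to change: C3-N4 forms, while C3-C7 and N4-N6 both break. C3 moves from C7 over to N4, and N6 and N1 leave as dinitrogen. C7-N4 rises to a double bond in the isocyanate `O=C=NC1CCC1`, and N1-N6 rises to a triple bond in the dinitrogen. For the bond talk further down, the charges are IAO charges and the bond orders are of Wiberg's kind, in the IAO basis, at B3LYP-D3(BJ)/def2-SVP.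

The forecaster pictured the nitrogen loss and the shift of C3 in a single transition state. It reasoned that a secondary ring carbon would migrate readily. It argued that conjugation of the azide with the carbonyl would stabilise the reactant. The forecaster thought the driving force of forming dinitrogen and the isocyanate would keep the barrier in check. At the saddle point the departing nitrogens were expected to be on their way out with N4-N6 stretched and weakened. C3 should bridge C7 and N4 with C3-N4 only beginning to form and still long. The forecaster concluded that N4-N6 would be further along than C3-N4.

Now the structures. The reacting atoms start out with an N4-N6 distance of 1.24 Å at the reactant end of the path and a C3-C7 distance of 1.50 Å. The optimised saddle point has a single imaginary frequency of 547i cm-1. Across the reacting atoms it shows 2.19 Å for C3-N4 and 1.59 Å for C3-C7 and 1.79 Å for N4-N6 at the transition state. On the forming bond: the forecast of 2.00 Å for C3-N4 came out 0.19 Å too short. The forecast of 1.72 Å for N4-N6 came out 0.07 Å too short, which counts as a hit. For scale, the new bond finishes with a C3-N4 distance of 1.43 Å at the product end of the path.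

How far has each bond come? N4-N6 has covered 67% of the way to its product bond order at the transition state, and C3-N4 has covered 14% of the way to its product bond order. The blind forecast that N4-N6 would be further along than C3-N4 at the transition state holds: N4-N6 is further along than C3-N4 at the transition state. Next the bond that C3 leaves: C3-C7 has covered 20% of the way to its product bond order at the transition state, and the bond order of C3-C7 at the transition state, 0.78, is larger than that of N4-N6, 0.48. As for the sequence along the path, along the path N4-N6 changes before C3-C7, and along the path C3-N4 lags behind N4-N6. On average the three forming and breaking bonds stand at 33% of their change in bond order at the transition state, and this is an early transition state. The path runs in one stage.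

Which bond carries the motion over the saddle point? N4-N6 makes up 76% of the stretching of the three forming and breaking bonds in the imaginary mode, and C3-N4 makes up 19% of the stretching of the three forming and breaking bonds in the imaginary mode.

How high is the climb? Unless something else is named, an energy here is an electronic energy at ωB97M-V/def2-TZVP on geometries from B3LYP-D3(BJ)/def2-SVP in the gas phase, and a barrier is counted from the minimum at the reactant end of the path. The calculation finds a barrier of 26.6 kcal/mol in electronic energy above the minimum at the reactant end of the path at ωB97M-V/def2-TZVP//B3LYP-D3(BJ)/def2-SVP in the gas phase. The blind forecast of 27.0 kcal/mol for the barrier in electronic energy above the minimum at the reactant end of the path at ωB97M-V/def2-TZVP//B3LYP-D3(BJ)/def2-SVP in the gas phase came out 0.4 kcal/mol too high, which counts as a hit. And a continuum medium? Going from the gas phase to a conductor-like polarizable continuum model of acetonitrile at B3LYP-D3(BJ)/def2-SVP, in electronic energy, lowers the barrier, counted from the reactant at its lowest located minimum, by 1.2 kcal/mol.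

Final question: where does the step end? The path closes with a -55.0 kcal/mol reaction energy in electronic energy between the minima at the two ends of the path at ωB97M-V/def2-TZVP//B3LYP-D3(BJ)/def2-SVP in the gas phase.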